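`FC(F)(F)O/[CH:8]=[CH:3]\[CH2:7][N:2]=[N+:9]=[N-:6]`

You have two bonds to watch here, N6-C8 and N2-C7; find them in the reaction as drawn: `FC(F)(F)O/[CH:8]=[CH:3]\[CH2:7][N:2]=[N+:9]=[N-:6]>>FC(F)(F)O[C@H:8]([N:6]=[N+:9]=[N-:2])[CH:3]=[CH2:7]`. As drawn, from left to right, this step is a [3,3]-sigmatropic shift of an allylic azide (Winstein rearrangement). What stands on the left? C7 is a methylene carbon that carries the azide through N2, and the nitrogen chain runs on through N9, with its formal positive charge, to N6, with its formal negative charge. C7 is bonded to C3, C3 is double-bonded to C8, and C8 bears one hydrogen and the trifluoromethoxy group, attached through its oxygen. That oxygen and C7 are drawn cis across the double bond. What stands on the right? An isomer of the reactant, an azide on C8 with a vinyl group beside it. N6-C8 is the new bond and N2-C7 is lost. C3-C8 drops to a single bond, and C7-C3 rises to a double bond, with C7 as the terminal methylene. The azide is attached through N6, and N2 is its free end, with the formal negative charge. Look at C8: its four partners are hydrogen, the oxygen, N6 and C3, all different, and the product is drawn as one enantiomer of this stereocentre.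

All energies are electronic energies in the gas phase; the geometries come from B3LYP-D3(BJ)/def2-SVP and stay the same at both levels; reaction energies are differences between the reactant and the product, each at its lowest located minimum. At M06-2X/def2-TZVP this step's reaction energy is -1.0 kcal/mol; at ωB97M-V/def2-TZVP it is -1.6 kcal/mol; that is a shift of -0.6 kcal/mol. Over 108 counted steps of this class, the same change of level shifts the reaction energy by -0.7 kcal/mol in the median, by -1.0 kcal/mol to -0.1 kcal/mol in eight of ten; this step, one of those counted, lies inside that span. For a further step in this class, its reaction energy at M06-2X/def2-TZVP less 0.7 kcal/mol stands for the one at ωB97M-V/def2-TZVP, usually to within 0.6 kcal/mol (how far that span reaches from its median); that margin is on the change of level alone. Worked on this step, -1.0 kcal/mol less 0.7 kcal/mol makes -1.7 kcal/mol, where ωB97M-V/def2-TZVP gives -1.6 kcal/mol, a gap of 0.1 kcal/mol, inside the margin.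

How often such an estimate holds was counted on some computed cases of the class; for further cases it may hold less often.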